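Bonds made and broken in `C[C:5](C)=[C:8]1[O:4]C(=O)[CH2:1]1>>C[C:5]1(C)[C-:8]=[O+:4]C(=O)[CH2:1]1`: C1-C5 forms and C1-C8 breaks. The class of this step gathers steps that start from one molecule, drawn from a public data set and recomputed alike, in each of which, as here, a carbon-carbon bond forms, a carbon-carbon bond breaks, a carbon-oxygen single bond becomes a double bond and a carbon-carbon double bond becomes a single bond. Membership goes by the changing bonds and by which of them share an atom, not by what else the molecule bears; the largest member has 10 non-hydrogen atoms.

The reactant is a four-membered lactone, its ring running from C8 through O4 and the carbonyl carbon to C1 and back to C8. C1 is a methylene, with two hydrogens, bonded to C8 and to the carbonyl carbon. O4 is the ring oxygen, bonded to C8 and to that same carbonyl carbon. C8 carries no hydrogen, and outside the ring it has a double bond to C5. C5 bears two methyl groups. In the step, C8-C5 drops to a single bond and C8-O4 rises to a double bond. The product has a new five-membered ring made of C5, C8, O4, the carbonyl carbon and C1. C5 is now a quaternary carbon, with C1 and C8 beside its two methyl groups. C8 is left with two neighbours, C5 and O4, and a formal negative charge, and O4 bears a formal positive charge.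

Gas phase, electronic energies, barriers from the minimum at the reactant end of the path; the geometries come from B3LYP-D3(BJ)/def2-SVP. -1.9 kcal/mol: by so much this step's barrier moves from B3LYP/def2-SVP, 78.7 kcal/mol, to B3LYP-D3(BJ)/def2-SVP, 76.8 kcal/mol. Among the 73 steps of its class computed alike the median move is -0.4 kcal/mol; between -0.9 kcal/mol and +0.3 kcal/mol lie eight of ten: this step lies under the lower end of that span. In the median the class hardly moves, by -0.4 kcal/mol: what matters is the allowance; for a next step computed alike expect the barrier at B3LYP-D3(BJ)/def2-SVP within 0.7 kcal/mol of its barrier at B3LYP/def2-SVP plus the class's median: it held in eight of ten or more of these steps. Taken as it is, this step's barrier at B3LYP/def2-SVP misses the one at B3LYP-D3(BJ)/def2-SVP by 1.9 kcal/mol; with the median added it reads 78.3 kcal/mol and misses by 1.5 kcal/mol: outside the allowance. This step is one of the 73 steps counted.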